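Notes to self on one hydrogen shift. The forecaster saw the structures, the bonds that change, the level and the medium, and it saw no number from the calculation. The step as drawn: `COC(=C\C(F)(F)F)/[CH:6]=[CH:8]\[CH:5]=[CH:9]/[CH3:1]>>CO/C(=C\C(F)(F)F)[CH2:6]/[CH:8]=[CH:5]\[CH:9]=[CH2:1]`.

As drawn, from left to right, this step is a [1,5]-sigmatropic hydrogen shift.

Reading the drawing: C1 is the methyl carbon at the far end of the chain C1, C9, C5, C8, C6. C6 is bonded to the carbon bearing the methoxy group, and that carbon is double-bonded to a carbon bearing the trifluoromethyl group. H1-C1 breaks and H1-C6 forms. C1-C9 and C5-C8 rise to a double bond, while C9-C5 and C8-C6 drop to a single bond.

The forecaster reasoned from what the shift does to the conjugation. It reasoned that the reactant had one continuous array running from the methoxy-bearing alkene through the diene. It reasoned that C6 in the product would be a saturated carbon cutting that array, and that the diene would end in an unsubstituted vinyl group. Both changes should cost stability, so the step should run uphill. The forecaster assumed an intrinsic barrier for an unactivated shift of this type, and it expected the uphill bias to push the value somewhat above that. The same bias should move the saddle toward the product. H1-C6 would then be a little shorter than H1-C1 at the saddle. The forecaster concluded that the transition state would be central, and it named one figure for the barrier and one length for each of the two bonds.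

Now the calculation. Energies are given in electronic energy at ωB97M-V/def2-TZVP//B3LYP-D3(BJ)/def2-SVP in the gas phase, unless something else is named, and a barrier is counted from the reactant at its lowest located minimum. Comparing the two ends of the step, the calculation has a 1.8 kcal/mol reaction energy in electronic energy between the separate, relaxed molecules of the two sides at ωB97M-V/def2-TZVP//B3LYP-D3(BJ)/def2-SVP in the gas phase. The climb to the saddle point comes out as a 39.8 kcal/mol barrier in electronic energy above the reactant at its lowest located minimum at ωB97M-V/def2-TZVP//B3LYP-D3(BJ)/def2-SVP in the gas phase. The blind forecast of 39.0 kcal/mol for the barrier in electronic energy above the reactant at its lowest located minimum at ωB97M-V/def2-TZVP//B3LYP-D3(BJ)/def2-SVP in the gas phase lies 0.8 kcal/mol under the calculated value and counts as a hit.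

Next, the geometry around H1. The path opens with H1-C1 at 1.10 Å at the reactant end of the path, and next comes H1-C1 at 1.43 Å at the transition state. The forecast of 1.45 Å for H1-C1 is 0.02 Å longer than the calculated value and counts as a hit. Turning to the bond on C6, the path closes on H1-C6 at 1.10 Å at the product end of the path, with H1-C6 at 1.46 Å at the transition state. The forecast of 1.40 Å for H1-C6 is 0.06 Å shorter than the calculated value and counts as a hit.

Then the electronic side. By bond order is meant the Wiberg bond order in the IAO basis, by charge the IAO charge, at B3LYP-D3(BJ)/def2-SVP. The migrating atom carries a charge of 0.14 e on H1 at the reactant end of the path, and next comes a charge of 0.15 e on H1 at the transition state. For the carbon that gives up H1, the pair is a charge of -0.39 e on C1 at the reactant end of the path and a charge of -0.34 e on C1 at the transition state. For the carbon that takes it up, the pair is a charge of -0.16 e on C6 at the reactant end of the path and a charge of -0.22 e on C6 at the transition state.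

How far has each bond come at the saddle point? The two bonds to H1 appear as H1-C6 with a bond order of 0.43 and H1-C1 with a bond order of 0.46. Along the chain stand C1-C9 with a bond order of 1.42 and C5-C8 with a bond order of 1.51. Beside them stand C9-C5 with a bond order of 1.40 and C8-C6 with a bond order of 1.31. H1-C6 stands at 47% of its change in bond order, and H1-C1 stands at 52% of its change in bond order. On average the two forming and breaking bonds stand at 49% of their change in bond order. Along the path the bonds change in one stage, and along the path H1-C1 and H1-C6 change together. The blind forecast that the transition state would be central holds: the saddle point is central.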